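Start with what you can read off the drawing: `C[N:7]=[N+:4]=[N-:3].C[C:5]#[C:9]c1c(F)c(F)c(F)c(F)c1F>>C[n:7]1[n:4][n:3][c:9](-c2c(F)c(F)c(F)c(F)c2F)[c:5]1C`. The azide `C[N:7]=[N+:4]=[N-:3]` carries a methyl group on N7, and N3 is its terminal nitrogen. The alkyne `C[C:5]#[C:9]c1c(F)c(F)c(F)c(F)c1F` has a methyl group on C5 and a pentafluorophenyl ring on C9. Two bonds form, N7-C5 and N3-C9, and the product has a five-membered ring holding N7, N4, N3, C9 and C5.

What changes between the two reactions? In the second one the alkyne is `C[C:5]#[C:9]c1cccc(Cl)c1`, with a 3-chlorophenyl group on C9 in place of the pentafluorophenyl ring. The azide stays the same, and so does the methyl group on C5. The group that varies sits directly on C9, one of the two carbons that take up a new bond.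

What should that change do? The forecaster reasoned that five fluorines would pull density out of the alkyne and lower its empty orbital. The forecaster expected this to make C9 more electrophilic toward N3, mistaking C9 for the alkyne's electrophilic end, which with such an electron-withdrawing ring is the far carbon, C5. The forecaster thought the 3-chlorophenyl group would leave a fairly ordinary aryl alkyne. It judged that the pentafluorophenyl member should have the lower barrier. The forecaster expected the gap to be damped because both rings would already withdraw electrons.

Unless the sentence names something else, read every energy as electronic energy at ωB97M-V/def2-TZVP on geometries from B3LYP-D3(BJ)/def2-SVP in the gas phase and every barrier as measured from the complex of the two partners. The blind forecast that the pentafluorophenyl member would have the lower barrier holds: the barrier in electronic energy above the complex of the two partners at ωB97M-V/def2-TZVP//B3LYP-D3(BJ)/def2-SVP in the gas phase for the pentafluorophenyl member, 25.4 kcal/mol, is lower than that for the 3-chlorophenyl member, 26.5 kcal/mol. As for the gap, the blind forecast of 2.0 kcal/mol for the gap by which the pentafluorophenyl member would lie below the other, both barriers taken in electronic energy above the complex of the two partners at ωB97M-V/def2-TZVP//B3LYP-D3(BJ)/def2-SVP in the gas phase, came out 0.9 kcal/mol too large, which counts as a hit. In the calculation, the barrier in electronic energy above the complex of the two partners at ωB97M-V/def2-TZVP//B3LYP-D3(BJ)/def2-SVP in the gas phase of the 3-chlorophenyl member lies 1.1 kcal/mol above that of the pentafluorophenyl member.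

Now look at the two transition states. The bond orders are of Wiberg's kind, in the IAO basis, at B3LYP-D3(BJ)/def2-SVP. Which bond do you ask about first? N3-C9 ends on the carbon that carries the varied group. The two members are about the same in the N3-C9 distance and the mean share of their change in bond order that the two forming bonds have made, all at the transition state. Then take N7-C5, on the carbon with the methyl group: N7-C5 at the transition state of the 3-chlorophenyl member, 2.21 Å, is longer than that bond at the transition state of the pentafluorophenyl member, 2.15 Å.

Now compare the two forming bonds inside each transition state. N3-C9 at the transition state of the pentafluorophenyl member, 2.24 Å, is longer than N7-C5, 2.15 Å, while N7-C5 at the transition state of the 3-chlorophenyl member, 2.21 Å, and N3-C9, 2.21 Å, are about the same. As for progress, N7-C5 and N3-C9 are about equally far along at the transition state of the pentafluorophenyl member, and at the transition state of the 3-chlorophenyl member, N3-C9 and N7-C5 are about equally far along. How evenly do the two bonds change? The synchronicity at the transition state of the 3-chlorophenyl member, 0.99, is larger than that at the transition state of the pentafluorophenyl member, 0.93. And where on the path do you find these saddle points? The transition state is early in both members. Where does the step end? The reaction energy in electronic energy between the minima at the two ends of the path at ωB97M-V/def2-TZVP//B3LYP-D3(BJ)/def2-SVP in the gas phase for the pentafluorophenyl member, -69.6 kcal/mol, and that for the 3-chlorophenyl member, -69.8 kcal/mol, are about the same.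

And does the barrier go along with the N7-C5 distance at the transition state?

In this pair the lower barrier in electronic energy above the complex of the two partners at ωB97M-V/def2-TZVP//B3LYP-D3(BJ)/def2-SVP in the gas phase goes with the shorter N7-C5 distance at the transition state.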